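What sits on the reacting atoms as drawn? In `CC(=O)[N-:7][N+:5](C)=[CH2:8].CCO[C:9]#[CH:3]>>CCO[C:9]1=[CH:3][CH2:8][N:5](C)[N:7]1C(C)=O`, N7 carries an acetyl group and a formal negative charge. N5 carries a methyl group and a formal positive charge. C8 is a methylene end with two hydrogens, double-bonded to N5. On the alkyne, C9 carries the ethoxy group through its oxygen, and C3 is the terminal carbon with one hydrogen. The two alkyne carbons are joined by a triple bond.

Which atoms meet? The molecule with the two nitrogens offers a chain of three atoms, N7, N5 and C8, with N7 and C8 as its ends. The alkyne offers its two carbons. The product shows how they pair: the methylene end C8 is attached to the terminal carbon C3, and the acetyl-bearing N7 is attached to the ethoxy-bearing C9.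

Which bonds change? Two bonds form, C8-C3 and N7-C9, and both belong to the same step. C8-N5 drops to a single bond. C3-C9 is triple in the alkyne and double in the product. Nothing breaks as drawn, and no hydrogen moves: C3 keeps its hydrogen and C8 keeps its two.

What does the product look like? In `CCOC1=CCN(C)N1C(C)=O` a ring of five atoms has closed, with the two nitrogens next to each other. The formal charges are gone, and each nitrogen is drawn neutral with three bonds. The acetyl, methyl and ethoxy groups come through unchanged on their atoms, so the ethoxy-bearing carbon of the ring double bond stands next to the acetyl-bearing nitrogen.

How high is the barrier of this step?

Energies are electronic, at B3LYP-D3(BJ)/def2-SVP; the barrier is counted from the complex of the two partners; each number in a solvent rests on single points at the gas-phase geometries and is set against the gas phase; 0.5 kcal/mol or less counts as about the same.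

The calculation finds a barrier of 9.2 kcal/mol in the gas phase.

In acetonitrile the barrier moves down 0.5 (conductor-like model) and down 0.3 (SMD), in toluene down 0.2 and down 0.2, in kcal/mol: all four lie within 0.5 and count as about the same as in the gas phase.

Charges are IAO charges.

The labelled atoms as drawn are N7, N5, C8, C3 and C9: C8-C3 and N7-C9 form at them, C8-N5 drops to a single bond, and C3-C9 is triple in the alkyne and double in the ring.

Signs aside, the labelled atoms bear 0.12 e less charge at the transition state than at the reactant end of the path.

Take the 7,221 steps computed alike whose labelled atoms bear over 0.10 e less charge, signs aside, at the transition state: in every 100 of them acetonitrile in the conductor-like model lowers the barrier in 31, leaves it about the same in 37 and raises it in 32; this step is among the 37 with about the same barrier; in SMD acetonitrile leaves this step's barrier about the same.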